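Exam question: what happens to the bonds in the step `C1OC[C@H:6]([CH3:8])[O:3]1>>C1OC[C-:6]=[O+:3]1.[CH4:8]`, and how high is its barrier? The reacting carbon C6 carries H6 and the methyl carbon C8, and the ring oxygen O3 stands next to it. The steps of one class all share one pattern of changing bonds between the same elements; in this step a carbon-hydrogen bond forms, a carbon-carbon bond breaks, a carbon-hydrogen bond breaks and a carbon-oxygen single bond becomes a double bond; the members are steps that start from one molecule, taken from two public data sets and computed anew. The class takes in which changing bonds share an atom and leaves out all else in a structure; in size the members go up to 10 non-hydrogen atoms.

The answer starts from the reactant, `[CH3:8][C@H:6]1COC[O:3]1`: a saturated ring of five atoms, three carbons and two oxygens, with one methyl branch. The two oxygens are joined through a methylene carbon, and the second methylene carbon of the ring links the other oxygen to the branched carbon. As drawn, C6 is a stereocentre, and C8 carries three hydrogens of its own. Two of the changing bonds are at C6: C6-H6 breaks and C8-C6 breaks. H6 passes from C6 to C8: C8-H6 forms, and C8 with its four hydrogens makes up methane, `C`. At the saddle point, three of the four named atoms form a ring, and the other labelled atom lies outside it. C6-O3 rises to a double bond, which gives the ring product `[C-:6]1=[O+:3]COC1`: C6 now bears no hydrogen and a formal negative charge, and O3 bears a formal positive charge.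

In this class one molecule passes through the saddle point; level, geometries and harmonic frequencies: B3LYP-D3(BJ)/def2-SVP; an ideal gas, 298.15 K, 1 atm; barriers count from the minimum at the reactant end of the path. The Gibbs free energy of activation is the electronic barrier plus the changes in zero-point energy and thermal enthalpy, plus the entropy term, which is minus the temperature times the change in entropy. This step has an electronic barrier of 81.9 kcal/mol; in free energy it stands at 76.6 kcal/mol: a correction of -5.3 kcal/mol. A lone molecule gives up neither its translation nor much of its rotation on the way up, so the entropy term stays small: -0.7 kcal/mol. Over 199 counted steps of the class: a median correction of -4.2 kcal/mol, -6.1 kcal/mol to -3.2 kcal/mol for four in five; this step's correction lies inside that range. On a further step of the class take 4.2 kcal/mol off the electronic barrier and keep a margin of 1.9 kcal/mol: that held in at least four of five counted steps. What the median correction gives here, 77.7 kcal/mol, misses the computed 76.6 kcal/mol by 1.1 kcal/mol: inside the margin.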